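Bonds to sort out in `c12n(Cc3ccccc3)c(nc1c([C:5](OCC)=[CH2:4])ncn2)Cl.C1CCC[CH:6]C1>>C1C[CH:6](CCC1)[CH2:4][C:5](c1c2c(ncn1)n(c(n2)Cl)Cc1ccccc1)OCC`: C4-C6 forms, and no bond on the drawing breaks. C4-C5 falls to a single bond. The drawing shows an addition of a carbon radical to the unsubstituted end of a vinyl arene.

Now the neighbours, read off the drawing. C4 is the methylene carbon, with two hydrogens. C5 carries an ethoxy group and a fused ring system. That ring system joins a six-membered ring to a five-membered ring, with a chlorine and a benzyl group on the five-membered one. C6 is the radical carbon of the cyclohexyl radical and carries one hydrogen. In the product, C4 and C6 are bonded, and the unpaired electron sits on C5.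

Questions for myself. How far apart are C4 and C6 in the transition structure? How much of the stretch in C4-C5 shows up there?

The optimised structures show C4-C6 at 2.47 Å at the saddle, against C4-C6 at 1.55 Å in the path's last minimum. For the other bond, the three structures have C4-C5 at 1.33 Å at the path's start, C4-C5 at 1.35 Å at the saddle point and C4-C5 at 1.49 Å at the path's end.

Next, the energy questions: what is the barrier, and where does the step finish? A neural network potential named OrbMol v2 supplied both energies and geometries. For the energies, barriers count from the complex of the two partners, in gas-phase free energy (298 K, 1 atm, low modes treated after Grimme). This addition has an 8.7 kcal/mol barrier. Overall, the step comes with a reaction energy of -30.6 kcal/mol, from start to end of the path. The start is one located arrangement of the partners, in one conformer, which need not be the lowest. The potential was fitted to ωB97M-V/def2-TZVPD.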